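Look first at the rings and how they are joined. Compound P, `CN1CCN(/[N:3]=[CH:9]/[c:7]2[cH:4]n(-c3ccc(C(=O)O)cc3)[n:5][c:11]2-[c:8]2[c:1]([F:6])cc(F)c[cH:10]2)CC1`, has a five-membered ring holding two adjacent nitrogens, N5 and a second one, and the bond C11-C8 ties that ring to a benzene ring with two fluorines. The second nitrogen carries another benzene ring with a carboxylic acid at its far end. C7 carries C9, C9 is double-bonded to N3, and N3 sits on a piperazine ring with a methyl group on its opposite nitrogen. Compound Q, `O=C(O)[C@@H]1CCCN(CCC/C=[CH:19]/[c:15]2ccc[cH:17][c:18]2-[c:13]2[cH:12]cc(F)c[c:16]2F)C1`, has two benzene rings tied by C18-C13. The ring on C13 carries its two fluorines in the same places as the fluorinated ring of compound P. The other ring carries, at C15, an alkene whose far end runs through three methylene groups to the nitrogen of a piperidine ring, and that piperidine holds a carboxylic acid two carbons away from its nitrogen. In each the step is a turn around the bond that joins two aromatic rings, by way of the flat form. The fluorinated ring at the moving part is the same in both drawings; its partner is five-membered in compound P and six-membered in compound Q. Energies and structures stem from a neural network potential, OrbMol v2.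

Take compound P first, and read the four atoms flanking the joining bond. Around C11-C8 of compound P, C1 bears a fluorine, C10 bears a hydrogen, C7 bears an alkene or imine carbon and N5 is bare. The twist of one ring against the other of compound P goes from about 60° in the starting form to 3° at the top of the barrier and to about 60° in the final form. Which atoms meet as the rings come into line? At the top of the barrier C7 of compound P faces C10 and N5 faces C1. The torsion angle C7-C11-C8-C1 of compound P measures 175° at the top of the barrier. Where C7 of compound P passes C10, the nearest approach is N3···H10 at 2.08 Å, and where N5 of compound P passes C1, N5···F6 closes to 2.59 Å at the top of the barrier. C11-C8 of compound P is 1.48 Å at all three points. At the top of the barrier the angle C11-C8-C10 of compound P comes to 122°; it is 121° in the starting form and 121° in the final form. C9-C7 of compound P turns as well on the way. The scale is gas-phase electronic energy, from the first minimum. The path climbs through a saddle point 5.0 kcal/mol above the start for compound P. A single starting conformer stands behind each barrier. The end of compound P lies at 0.3 kcal/mol against the start, which counts as level. The potential stands in for ωB97M-V/def2-TZVPD.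

Compound Q reads the same way at its joining bond. Around C18-C13 of compound Q, C16 bears a fluorine, C12 bears a hydrogen, C15 bears an alkene or imine carbon and C17 bears a hydrogen. Going through the plane brings C15 of compound Q past C12 and C17 past C16. In the starting form the twist of one ring against the other of compound Q is about 70°, at the top of the barrier 3°, in the final form about 70°. Where C15 of compound Q passes C12, the nearest approach is H19···H12 at 1.90 Å. The path here crosses a 12.0 kcal/mol barrier for compound Q. Each molecule has a single located saddle point here, and others may exist. The end of compound Q lies at 0.3 kcal/mol against the start, which counts as level.

The barrier of compound Q is 7.0 kcal/mol higher than that of compound P. Keep the rest of the drawings in view as well: one carries a piperazine and a benzoic acid ring, the other an alkene chain and a piperidine acid. These are different molecules, so a gap in barrier need not come from the axis alone.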